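Start with the groups you can read off the reaction as drawn: `CC(C)(C)[C:8](=[CH2:5])[N-:1][N+:9]#[C:7]C>>CC(C)(C)[C:8]1=[N:1][N:9]=[C:7](C)[CH2:5]1`. A tert-butyl group sits on C8, a methyl group sits on C7, and C5 is a methylene end that carries two hydrogens. As drawn, from left to right, this step is a 1,5-electrocyclisation of an N-vinyl nitrile imine.

What is the reactant, then? Read it along its open chain of five atoms: C5, C8, N1, N9, C7. C5 and C8 share a double bond, and that pair is the vinyl part. C8 is joined to N1, which carries the formal negative charge. N1 is joined to N9, which carries the formal positive charge, and N9 is tied to C7 by a triple bond. So the two opposite formal charges stand on neighbouring nitrogens. The tert-butyl group stands on the inner carbon of the vinyl part, right next to N1, and the methyl group stands on the other end of the chain, on C7.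

Which bonds must change? The two ends of the chain are C5 and C7, and the one bond that forms joins them: C7-C5 forms. C8-C5 drops to a single bond. N1-C8 rises to a double bond. C7-N9 is a triple bond in the reactant and a double bond in the product.

And what is new in the product? It is a five-membered ring with no formal charges left, and its methylene carbon C5 now stands between C8 and C7.

Counted from the reactant at its lowest located minimum: electronic energies, gas phase, geometries from B3LYP-D3(BJ)/def2-SVP throughout. This step's barrier reads 17.9 kcal/mol at B3LYP-D3(BJ)/def2-SVP and 16.5 kcal/mol at B3LYP-D3(BJ)/def2-TZVP, a move by -1.4 kcal/mol. Its class, 100 steps computed alike, has a median of -1.2 kcal/mol for that change, with eight of ten from -1.5 kcal/mol to -0.8 kcal/mol: this step lies inside that span. Add the class's median to a barrier at B3LYP-D3(BJ)/def2-SVP: in eight of ten or more of these steps the sum lay within 0.4 kcal/mol of the barrier at B3LYP-D3(BJ)/def2-TZVP; on a next step of the class allow for as much. For this step too the sum came within the allowance: 16.7 kcal/mol, 0.2 kcal/mol from its barrier at B3LYP-D3(BJ)/def2-TZVP; without the median added the miss is 1.4 kcal/mol; this step is itself among the 100 steps counted.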